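Two bonds have to be made in `Cl[C:5]([CH:2]=[CH2:6])=[CH2:3].C[C:9](C)=[CH:1]C(=O)C(F)(F)F>>C[C:9]1(C)[CH2:3][C:5](Cl)=[CH:2][CH2:6][C@H:1]1C(=O)C(F)(F)F`: C6-C1 and C3-C9. No bond is lost outright as drawn. C1-C9 drops to a single bond, C5-C3 drops to a single bond and C6-C2 drops to a single bond, while C2-C5 rises to a double bond. C5 carries the chlorine, C9 carries the two methyl groups and C1 carries the trifluoroacetyl group. In the product, C9, C3, C5, C2, C6 and C1 make up a six-membered ring.

The step drawn here, read from left to right, is a Diels-Alder reaction.

Where do the structures come from? The saddle point and the minima on both sides were optimised at B3LYP-D3(BJ)/def2-SVP. At the saddle point the reacting atoms form a ring of six atoms, and its shape is exo, with the trifluoroacetyl carbonyl group s-cis to the C1-C9 double bond. Every other level named in this text is a single point on those geometries. Two questions are open: how high is the barrier, and how far apart do the levels stand for this one saddle point?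

The height comes first. The level is B3LYP-D3(BJ)/def2-SVP in the gas phase, the energies are given in electronic energy and a barrier is counted from the separated molecules, unless something else is named. For the geometry's own level the calculation has a 12.5 kcal/mol barrier above the separated molecules, in electronic energy at B3LYP-D3(BJ)/def2-SVP in the gas phase.

What do the five single points give for the same step? The first of them shows a 24.7 kcal/mol barrier above the separated molecules, in electronic energy at B3LYP/def2-SVP//B3LYP-D3(BJ)/def2-SVP in the gas phase. The second, with another basis set, shows a 12.2 kcal/mol barrier above the separated molecules, in electronic energy at B3LYP-D3(BJ)/6-31G(d)//B3LYP-D3(BJ)/def2-SVP in the gas phase. A third single point comes to an 11.0 kcal/mol barrier above the separated molecules, in electronic energy at PBE0-D3(BJ)/def2-SVP//B3LYP-D3(BJ)/def2-SVP in the gas phase. The fourth comes to a 14.2 kcal/mol barrier above the separated molecules, in electronic energy at PBE0-D3(BJ)/def2-TZVP//B3LYP-D3(BJ)/def2-SVP in the gas phase. The fifth stands at a 16.7 kcal/mol barrier above the separated molecules, in electronic energy at ωB97X-D/def2-SVP//B3LYP-D3(BJ)/def2-SVP in the gas phase.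

Now the reaction energies, in the same order of levels. The geometry's own level has a -40.7 kcal/mol reaction energy between the separate, relaxed molecules of the two sides, in electronic energy at B3LYP-D3(BJ)/def2-SVP in the gas phase. The first single point has a -29.7 kcal/mol reaction energy between the separate, relaxed molecules of the two sides, in electronic energy at B3LYP/def2-SVP//B3LYP-D3(BJ)/def2-SVP in the gas phase. The second has a -41.1 kcal/mol reaction energy between the separate, relaxed molecules of the two sides, in electronic energy at B3LYP-D3(BJ)/6-31G(d)//B3LYP-D3(BJ)/def2-SVP in the gas phase. The third has a -50.6 kcal/mol reaction energy between the separate, relaxed molecules of the two sides, in electronic energy at PBE0-D3(BJ)/def2-SVP//B3LYP-D3(BJ)/def2-SVP in the gas phase. The fourth has a -44.0 kcal/mol reaction energy between the separate, relaxed molecules of the two sides, in electronic energy at PBE0-D3(BJ)/def2-TZVP//B3LYP-D3(BJ)/def2-SVP in the gas phase. The fifth has a -49.5 kcal/mol reaction energy between the separate, relaxed molecules of the two sides, in electronic energy at ωB97X-D/def2-SVP//B3LYP-D3(BJ)/def2-SVP in the gas phase.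

That leaves the second question, the distance of each barrier from the geometry's own level. On the dispersion term, at B3LYP-D3(BJ)/def2-SVP, in electronic energy, the D3(BJ) dispersion term lowers the barrier, counted from the separated molecules, by 12.2 kcal/mol. For the second single point, with B3LYP-D3(BJ)/def2-SVP as the reference, B3LYP-D3(BJ)/6-31G(d)//B3LYP-D3(BJ)/def2-SVP moves the barrier, counted from the separated molecules, by no more than 0.3 kcal/mol, in electronic energy in the gas phase: the two values count as about the same. For the third, with B3LYP-D3(BJ)/def2-SVP as the reference, PBE0-D3(BJ)/def2-SVP//B3LYP-D3(BJ)/def2-SVP gives a barrier, counted from the separated molecules, that is 1.5 kcal/mol lower, in electronic energy in the gas phase. For the fourth, with B3LYP-D3(BJ)/def2-SVP as the reference, PBE0-D3(BJ)/def2-TZVP//B3LYP-D3(BJ)/def2-SVP gives a barrier, counted from the separated molecules, that is 1.7 kcal/mol higher, in electronic energy in the gas phase. For the fifth, with B3LYP-D3(BJ)/def2-SVP as the reference, ωB97X-D/def2-SVP//B3LYP-D3(BJ)/def2-SVP gives a barrier, counted from the separated molecules, that is 4.2 kcal/mol higher, in electronic energy in the gas phase.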